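I start with the drawing: `CO[C:4](=O)[CH-:3][N+:1](C)(C)[CH2:8][C:2](Br)=[CH2:6]>>CO[C:4](=O)[C@@H:3]([CH2:6][C:2](Br)=[CH2:8])[N:1](C)C`. C3 carries the formal negative charge. It is bonded to the ester carbon C4 and to N1. N1 carries the formal positive charge, two methyl groups and the methylene C8. C8 is joined to C2, and C2 carries bromine and a double bond to the methylene end C6.

Now I compare the two sides. In the product C3 is bonded to C6, so C6-C3 forms. N1 has lost C8, so C8-N1 breaks. C6-C2 drops to a single bond. C2-C8 rises to a double bond. N1 stays on C3, and the product shows neither formal charge. The step drawn here, read from left to right, is a [2,3]-sigmatropic rearrangement of an allylic sulfonium or ammonium ylide.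

That settles the bonds. Now I turn to energy. The saddle point and the minima on both sides were optimised at B3LYP-D3(BJ)/def2-SVP. I keep those geometries, and two further levels come in as single points on them. How high is the barrier at the geometry's own level? What does each single-point level do to that number? What follows is electronic energy at B3LYP-D3(BJ)/def2-SVP in the gas phase, with each barrier counted from the reactant at its lowest located minimum, wherever nothing else is named.

I take the shifts one level at a time. With B3LYP-D3(BJ)/def2-SVP as the reference, B3LYP/6-31G(d)//B3LYP-D3(BJ)/def2-SVP moves the barrier, counted from the reactant at its lowest located minimum, by no more than 0.4 kcal/mol, in electronic energy in the gas phase: the two values count as about the same. I go on to the remaining level. With B3LYP-D3(BJ)/def2-SVP as the reference, ωB97X-D/def2-SVP//B3LYP-D3(BJ)/def2-SVP gives a barrier, counted from the reactant at its lowest located minimum, that is 5.5 kcal/mol higher, in electronic energy in the gas phase.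

Now I write down the barriers themselves, in the same order of levels. With the saddle point and the minima on both sides kept as optimised at B3LYP-D3(BJ)/def2-SVP, the barrier in electronic energy above the reactant at its lowest located minimum in the gas phase comes to 5.1 kcal/mol at B3LYP-D3(BJ)/def2-SVP, 4.7 kcal/mol at B3LYP/6-31G(d) and 10.6 kcal/mol at ωB97X-D/def2-SVP.

One question remains: what reaction energy belongs to each level? I begin again with the geometry's own level, and the step carries a reaction energy of -38.8 kcal/mol at B3LYP-D3(BJ)/def2-SVP in the gas phase, in electronic energy, between the reactant and the product, each at its lowest located minimum. The first single point gives a reaction energy of -42.0 kcal/mol at B3LYP/6-31G(d)//B3LYP-D3(BJ)/def2-SVP in the gas phase, in electronic energy, between the reactant and the product, each at its lowest located minimum. The second single point gives a reaction energy of -41.1 kcal/mol at ωB97X-D/def2-SVP//B3LYP-D3(BJ)/def2-SVP in the gas phase, in electronic energy, between the reactant and the product, each at its lowest located minimum.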